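`c1(nccc(n1)-c1[nH:9][c:4]([c:8](C(=[O:1])N)c1)-[c:2]1[cH:5]c(Cl)cc[c:10]1[CH3:7])Nc1ccc(cc1)N1CCN(CC1)C`

We begin with the rings: a methylpiperazine sits on a phenyl ring, an amine nitrogen links that phenyl ring to a pyrimidine, the pyrimidine carries a pyrrole, and pyrrole carbon C4 bonds to C2 of a chlorinated methylphenyl ring. We draw it on the board.

`c1(nccc(n1)-c1[nH:9][c:4]([c:8](C(=[O:1])N)c1)-[c:2]1[cH:5]c(Cl)cc[c:10]1[CH3:7])Nc1ccc(cc1)N1CCN(CC1)C`

We mark the moving part as C2-C4, the bond joining the pyrrole to the chlorinated ring. No bond forms or breaks: this is a rotation about the bond between two aromatic rings, through the flat form. Of the four atoms beside the axis, C5 bears a hydrogen, C10 bears a methyl group, N9 bears a hydrogen and C8 bears an acyl carbon. Both energies and geometries were obtained with OrbMol v2 (a neural network potential).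

The forecaster judged the chlorine too remote from the bond to matter beyond a faint electronic effect. At the start, the forecaster reasoned, the methyl group and the carboxamide together forced the rings well out of plane, while some conjugation between the electron-rich pyrrole and the phenyl ring pulled back toward flatness and kept the twist short of a right angle. In the passage through the plane, the methyl group pressed against H9 and H5 pressed toward the amide-bearing side at C8. The forecaster counted the outward splay of the pyrrole's exocyclic bonds and the small hydrogen on N9 as reasons for a milder methyl contact than in a biaryl of two benzene rings. The amide, in this picture, turned out of the pyrrole plane to present a thinner profile to H5, paying with lost conjugation, while bond angles bent and the rings puckered a little. Recovered aryl conjugation offset some of that cost, and the forecaster settled on a moderate barrier, low for a hindered biaryl, as this was the easier flat passage.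

We turn now to the calculation and follow the ring pair from the start to the end. At the transition state C10 faces N9 and C5 faces C8. The angle between the two ring planes reads 2° in the transition structure, against about 50° at the start and about 55° at the end. For the twist at the start the guess came to 62°, about 12° too wide. At the saddle point the torsion C10-C2-C4-C8 comes to 175°. We mark the contacts on the board. On the edge where C10 faces N9, the closest contact at the transition state is H7···H9 at 1.91 Å. Where C5 passes C8, the nearest approach is H5···O1 at 2.05 Å. At the transition state the angle C2-C4-N9 comes to 122°; it is 120° at the start and 119° at the end. C2-C4 stays at 1.48 Å throughout. The potential stands in for ωB97M-V in def2-TZVPD. We now write the energies beside the geometries. Gas-phase electronic energy is meant, measured from the first minimum. The profile carries a climb of 5.6 kcal/mol to the saddle point. The barrier is that of a single starting conformer. The forecast of 9.0 kcal/mol for the barrier came out 3.4 kcal/mol too high. End minus start is 0.0 kcal/mol, too little to call one the lower. The passage with C10 facing C8 was not computed.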